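Read from the structures, ethanol `C[CH2:5][OH:1]` has a methyl group on C5, which also holds H5, a further hydrogen and O1, and O1 carries H1. The imine `C/[N:7]=[CH:4]/c1ccoc1` has a methyl group on N7, while C4 holds one hydrogen and a furan ring, bound through a ring carbon that has no bond to the ring oxygen. The reaction as drawn is `C[CH2:5][OH:1].C/[N:7]=[CH:4]/c1ccoc1>>C[CH:5]=[O:1].C[NH:7][CH2:4]c1ccoc1`. The step drawn here, read from left to right, is an uncatalysed transfer of two hydrogens from an alcohol to an imine. On the ethanol side, H5-C5 and O1-H1 break, and C5-O1 rises to a double bond. On the imine side, H5-C4 and H1-N7 form, and C4-N7 drops to a single bond. H5 passes from carbon to carbon, and H1 passes from oxygen to nitrogen. The products are `C[CH:5]=[O:1]`, an aldehyde with its new carbon-oxygen double bond at C5, and `C[NH:7][CH2:4]c1ccoc1`, a secondary amine whose N7 now bears the former H1 and whose C4 now bears the former H5 as its second hydrogen. Gas phase, electronic energies, barriers from the separated molecules; the geometries come from B3LYP-D3(BJ)/def2-SVP. Between B3LYP-D3(BJ)/def2-SVP and B3LYP-D3(BJ)/def2-TZVP this step's barrier moves by +5.2 kcal/mol: from 20.0 kcal/mol to 25.2 kcal/mol. In its class 188 steps are computed alike, median move +5.7 kcal/mol; eight of ten are found in the span from +4.9 kcal/mol to +6.7 kcal/mol: this step lies inside that span. For a next step computed alike expect the barrier at B3LYP-D3(BJ)/def2-TZVP within 1.0 kcal/mol of its barrier at B3LYP-D3(BJ)/def2-SVP plus the class's median: for eight of ten or more of the counted steps the allowance was enough. Before anything is added, this step's two barriers stand 5.2 kcal/mol apart; the sum comes to 25.7 kcal/mol with the median, 0.5 kcal/mol away: within the allowance. This step is itself among the 188 steps counted.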